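Let us begin with what the forecaster could see: the structures, the bonds that change, the level of theory and the medium. What could it not see? Any number of the calculation, neither an energy nor a distance. You and I start where it started, with the reaction as drawn: `C[CH2:3][CH2:9][C:8](=O)N(N)O>>C[CH:3]=[CH2:9].NN(O)[CH:8]=O`.

Read the left side with me. C8 is the carbonyl carbon, and it carries a nitrogen that bears an amino group and a hydroxyl group. C9 joins C8 to the chain, and C3, the next carbon along, carries H3 and a methyl group. What happens on the way to the right side? C3-H3 breaks, C8-H3 forms as a new bond, C9-C8 breaks, and C9-C3 rises to a double bond. The chain leaves as the alkene `[CH2:9]=[CH:3]C`, while C8 keeps its oxygen and its nitrogen and holds the former H3 in `NN(O)[CH:8]=O`. The reacting atoms C3, H3, C8 and C9 form a ring of four atoms at the transition state.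

What did the forecaster make of this? The forecaster reasoned that H3 would have to bridge C3 and C8 across the single atom C9, with the angles at the hydrogen far from linear. It thought that an electrophilic carbonyl carbon would be a poor acceptor for a hydrogen leaving C3 as a proton-like species. The new double bond between C3 and C9 would give some stabilisation, and the nitrogen on C8 could soften the electron demand there. The forecaster concluded that neither would remove the basic cost of the arrangement. It expected a barrier in the region of thermal four-center fragmentations, somewhat below the energy needed for simple homolysis of the carbon-carbon bond.

And the shape of the saddle point? The forecaster reasoned that hydrogen transfer and bond breaking would be coupled. It expected both to be substantial at the transition state, and it concluded that the structure would be central. C3-H3 should be stretched beyond its normal length, with the hydrogen not yet settled on C8. C9-C8 should be elongated beyond a normal single bond, and the new double bond should be only partly formed.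

Now the calculation takes over. How high is the climb? A word on the convention comes with the answer: barriers are counted from the minimum at the reactant end of the path; unless something else is named they are given in electronic energy, in the gas phase, at ωB97M-V/def2-TZVP//B3LYP-D3(BJ)/def2-SVP. The step has a barrier of 91.1 kcal/mol in electronic energy above the minimum at the reactant end of the path at ωB97M-V/def2-TZVP//B3LYP-D3(BJ)/def2-SVP in the gas phase. The blind forecast of 78.0 kcal/mol for the barrier in electronic energy above the minimum at the reactant end of the path at ωB97M-V/def2-TZVP//B3LYP-D3(BJ)/def2-SVP in the gas phase lies 13.1 kcal/mol under the calculated value.

The step as a whole carries a reaction energy of 25.7 kcal/mol in electronic energy between the minima at the two ends of the path at ωB97M-V/def2-TZVP//B3LYP-D3(BJ)/def2-SVP in the gas phase. What lies between the two ends? The path runs in one stage.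

Turn now to the bond that gives up H3. The calculation has C3-H3 at 1.10 Å at the reactant end of the path, and C3-H3 at 1.68 Å at the transition state. The forecast of 1.40 Å for C3-H3 is 0.28 Å shorter than the calculated value.

The carbon-carbon bond comes next, with C9-C8 at 1.51 Å at the reactant end of the path and C9-C8 at 1.68 Å at the transition state. The forecast of 2.10 Å for C9-C8 is 0.42 Å longer than the calculated value.

On the receiving carbon, the optimised structures give C8-H3 at 1.22 Å and C8-H3 at 1.11 Å at the product end of the path. C3-H3 at the transition state, 1.68 Å, is longer than C8-H3, 1.22 Å.

How far has each bond come by the saddle point? A word on terms: the charges are IAO charges and the bond orders are of Wiberg's kind, in the IAO basis, at B3LYP-D3(BJ)/def2-SVP. The computed structure carries a C8-H3 bond order of 0.63 at the transition state, a C3-H3 bond order of 0.22 and a C9-C8 bond order of 0.71. The bond between the two alkene carbons carries a C9-C3 bond order of 1.15.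

Put on a scale of progress, C3-H3 stands at 77% of its change in bond order, and C8-H3 stands at 71% of its change in bond order. Meanwhile C9-C8 stands at 28% of its change in bond order. Along the path C3-H3 changes before C9-C8, and along the path C9-C8 lags behind C8-H3. The three forming and breaking bonds have made 59% of their change in bond order on average at the transition state, with a synchronicity of 0.74 at the transition state.

As for the look of the saddle point as a whole, the blind forecast that the transition state would be central holds: this is a central transition state.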